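`COC(=O)[C:4]#[N+:1][N-:8]C.CCOC(=O)C[C:7]#[CH:3]`

Which bonds among the atoms C4, N1, N8, C7 and C3 have to be made, and which broken, in `COC(=O)[C:4]#[N+:1][N-:8]C.CCOC(=O)C[C:7]#[CH:3]>>CCOC(=O)C[c:7]1[c:4](C(=O)OC)[n:1][n:8](C)[cH:3]1`? As drawn, from left to right, this step is a 1,3-dipolar cycloaddition of a nitrile imine to an alkyne.

What are the two molecules on the left? One is `C[N-:8][N+:1]#[C:4]C(=O)OC`, the nitrile imine. Its C4 and N1 share a triple bond, N1 carries the formal positive charge and N8 the formal negative charge. The other is `[CH:3]#[C:7]CC(=O)OCC`, a terminal alkyne that is also an ethyl ester, with its triple bond between C7 and C3.

What stands on the right? One uncharged molecule, `CCOC(=O)C[c:7]1[cH:3][n:8](C)[n:1][c:4]1C(=O)OC`, a pyrazole whose five-membered ring is made up of C4, C7, C3, N8 and N1.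

Which bonds are new? C4-C7 forms between the nitrile imine's carbon and the substituted carbon of the alkyne. N8-C3 forms between the nitrogen with the formal negative charge and the terminal carbon of the alkyne.

Which bonds are gone? Both triple bonds are lost. With the ring written in alternating bonds, C4-N1 drops to a double bond and C7-C3 drops to a double bond. No pair of atoms bonded on the left is parted on the right.

What sits at the four atoms of the new bonds? C4 carries the methyl ester group, and C7 carries a methylene group bearing the ethyl ester group. N8 carries a methyl group, and C3 carries a hydrogen.

In this class two molecules become one; the geometries, the harmonic frequencies and the energies all come from one level, B3LYP-D3(BJ)/def2-SVP in the gas phase; both reaction energies are differences between the separate, relaxed molecules of the two sides, product side less reactant side; 298.15 K, every species an ideal gas at 1 atm. A correction of +20.7 kcal/mol leads from this step's reaction energy of -117.6 kcal/mol in electronic energy to -96.9 kcal/mol in free energy. By itself the entropy term is +16.2 kcal/mol: of two molecules' translation and rotation only one molecule's is left in the product; the remaining +4.5 kcal/mol of the correction comes from zero-point energy and thermal enthalpy. Whatever the class, over 22,021 computed steps in which two molecules become one, the largest with 28 non-hydrogen atoms, the corrections have their median at +18.1 kcal/mol; +16.1 kcal/mol to +19.7 kcal/mol holds four in five; for a step whose class is not counted, that gives: electronic reaction energy plus 18.1 kcal/mol, margin 2.0 kcal/mol. The margin is too narrow for some kinds of joining, though, whose correction is only about 15 kcal/mol. In this one class 384 steps are counted: median correction +20.0 kcal/mol, four fifths of them between +18.5 kcal/mol and +21.5 kcal/mol; the step told here stands inside that range. The reaction energy in free energy of a further step of this class is estimated by its electronic reaction energy plus 20.0 kcal/mol, the margin being 1.5 kcal/mol, as far as that range reaches from the median; neither margin says how accurate a reaction energy is at this level: each measures the spread of the correction. The coarser rule, worked on this step, gives -99.5 kcal/mol where the calculation has -96.9 kcal/mol: 2.6 kcal/mol apart, outside the coarser rule's margin of 2.0 kcal/mol. By the class's rule the estimate is -117.6 kcal/mol plus 20.0 kcal/mol, or -97.6 kcal/mol: a gap of 0.7 kcal/mol to the computed -96.9 kcal/mol, inside that rule's margin of 1.5 kcal/mol; the nearer estimate is the class's.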